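Two structures, one arrow: `C(=O)(Oc1c(OC(=O)C)ccc(-c2c(=O)c3c(c[c:5]([cH:9][cH:8]3)OC(=O)C)oc2)c1)C.F[C:7](F)F>>O=C(Oc1ccc(cc1OC(C)=O)-c1c(c2[CH:8][C@@H:9]([C:5](OC(=O)C)=Cc2oc1)[C:7](F)(F)F)=O)C`. The forecaster thought of a radical landing on a ring carbon of the fused benzene ring. The forecaster reasoned that C9 would turn tetrahedral and leave the unpaired electron on C8. It reasoned that no bond would break. The forecaster judged that the strong new carbon-carbon bond would more than repay the partial loss the ring would suffer. The step should therefore be clearly exothermic, with an early transition state.

Next, the height of the barrier. The forecaster pictured the trifluoromethyl radical as strongly electrophilic. The ring carbonyl should draw density out of the ring, while the ring oxygen and the acetoxy group on C5 should give some back. Conjugation of the radical at C8 with the carbonyl-bearing ring should help the transition state somewhat. Polar contacts and dispersion attraction from the large substrate should offset part of the barrier. The forecaster concluded that these influences would balance into one figure for the barrier. The forecaster expected the forming C9-C7 bond to remain long at the transition state, because that transition state would be early.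

Now my own reading of the drawing. In the substrate, C5 is bonded to C9, and C9 is bonded to C8. C5 carries an acetoxy group. One bond forms, C9-C7. The step is an attack of a small carbon radical on a carbon of a six-membered aromatic ring.

I need energies now. For everything below, numbers mean gas-phase electronic energy, counted from the separate molecules. The source of both geometries and energies is a neural network potential named OrbMol v2.

How high is the step? The addition faces a 2.7 kcal/mol barrier. The blind guess of 3.5 kcal/mol for the barrier turned out 0.8 kcal/mol too high. The path began from one initial conformer.

And the two sides of the arrow? This step carries a reaction energy of -23.2 kcal/mol, between the isolated, relaxed molecules of the two sides.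

I commit to the geometry next, ring bonds before the new one. In the drawn product, C9-C8 and C5-C9 are single bonds. For the ring I note C9-C8 measuring 1.37 Å at the reactant end, beside a C5-C9 length of 1.40 Å at the path's reactant end. The next picture has C9-C8 measuring 1.40 Å at the saddle and C5-C9 measuring 1.43 Å at the saddle. The third picture has C9-C8 measuring 1.50 Å in the path's last minimum and C5-C9 measuring 1.51 Å in the path's last minimum.

Now the new bond. I read C9-C7 measuring 1.53 Å at the path's product end, and I set beside it C9-C7 measuring 2.17 Å at the saddle. The forecast of 2.35 Å for C9-C7 proved 0.18 Å too long. The potential was built to copy ωB97M-V with def2-TZVPD. To agree with DFT on similar steps, the energy of the separated reactants was raised by four tenths of a kcal/mol.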